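If someone tells me the barrier of this step, which number are they actually giving me?

Begin with the ring of six atoms in which the bonds change. The step is drawn as `FC(F)(F)[C:8](=[NH:1])[O:9][CH2:3]/[CH:6]=[CH:2]/c1cccnc1>>FC(F)(F)[C:8]([NH:1][C@H:2](c1cccnc1)[CH:6]=[CH2:3])=[O:9]`. Go round the reactant from the nitrogen: N1 is double-bonded to C8, C8 is bonded to O9, O9 to C3 and C3 to C6, and C6 is double-bonded to C2, which carries the pyridine ring. In the product C2 is bonded to N1, so the ring of atoms closes on itself. N1-C2 forms and O9-C3 breaks. C8-O9 and C3-C6 each rise to a double bond, while N1-C8 and C6-C2 each drop to a single bond. The trifluoromethyl group stays on C8 throughout. The step drawn here, read from left to right, is a [3,3]-sigmatropic rearrangement of an allylic imidate to an amide (the Overman type). At the saddle point the six atoms lie in a chair.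

So there is one saddle point. How high is it above the reactant? Does that height depend on the kind of energy quoted? And does it depend on the method applied to the same structures?

We need a convention for any number: unless something else is named, an energy here is an electronic energy at ωB97M-V/def2-TZVP on geometries from B3LYP-D3(BJ)/def2-SVP in the gas phase and a barrier is counted from the reactant at its lowest located minimum. On that convention, the climb from the reactant comes out as a barrier of 36.0 kcal/mol at ωB97M-V/def2-TZVP//B3LYP-D3(BJ)/def2-SVP in the gas phase, in electronic energy, above the reactant at its lowest located minimum. This bare electronic figure is the starting point for everything else.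

Now walk along the kinds of energy. With zero-point energy included, the step shows a barrier of 34.3 kcal/mol at ωB97M-V/def2-TZVP//B3LYP-D3(BJ)/def2-SVP in the gas phase, in electronic energy with zero-point energy, above the reactant at its lowest located minimum. The enthalpy of activation is the enthalpy difference between the saddle point and the reactant: the electronic energy gap plus the zero-point and thermal terms at the chosen temperature. Enthalpy brings a barrier of 34.0 kcal/mol at ωB97M-V/def2-TZVP//B3LYP-D3(BJ)/def2-SVP in the gas phase, in enthalpy, above the reactant at its lowest located minimum. Turning to free energy, the harmonic treatment gives a barrier of 35.8 kcal/mol at ωB97M-V/def2-TZVP//B3LYP-D3(BJ)/def2-SVP in the gas phase, in free energy (harmonic, 1 atm), above the reactant at its lowest located minimum. Treating the low modes after Grimme gives a barrier of 35.2 kcal/mol at ωB97M-V/def2-TZVP//B3LYP-D3(BJ)/def2-SVP in the gas phase, in free energy (low modes after Grimme, 1 atm), above the reactant at its lowest located minimum. The standard state is the last switch, and the harmonic treatment then gives a barrier of 35.8 kcal/mol at ωB97M-V/def2-TZVP//B3LYP-D3(BJ)/def2-SVP in the gas phase, in free energy (harmonic, 1 M), above the reactant at its lowest located minimum. With the low modes after Grimme, the step shows a barrier of 35.2 kcal/mol at ωB97M-V/def2-TZVP//B3LYP-D3(BJ)/def2-SVP in the gas phase, in free energy (low modes after Grimme, 1 M), above the reactant at its lowest located minimum.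

The level that supplied the geometries has shifts of its own along this walk. Going from electronic energy to electronic energy with zero-point energy at B3LYP-D3(BJ)/def2-SVP in the gas phase lowers the barrier, counted from the reactant at its lowest located minimum, by 1.7 kcal/mol. Next, going from electronic energy to enthalpy at B3LYP-D3(BJ)/def2-SVP in the gas phase lowers the barrier, counted from the reactant at its lowest located minimum, by 2.0 kcal/mol. For the last kind, going from electronic energy to free energy (low modes after Grimme, 1 M) at B3LYP-D3(BJ)/def2-SVP in the gas phase moves the barrier, counted from the reactant at its lowest located minimum, by 0.8 kcal/mol: the two values count as about the same.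

Now keep the structures and change the method. Level after level on the same structures (the saddle point and the minima on both sides, from B3LYP-D3(BJ)/def2-SVP), the barrier in electronic energy above the reactant at its lowest located minimum in the gas phase reads 31.3 kcal/mol at B3LYP-D3(BJ)/def2-SVP, 38.8 kcal/mol at M06-2X/def2-TZVP, 36.7 kcal/mol at ωB97X-D/def2-TZVP and 36.0 kcal/mol at ωB97M-V/def2-TZVP. Then come the shifts against the level that supplied the geometries. From B3LYP-D3(BJ)/def2-SVP to M06-2X/def2-TZVP//B3LYP-D3(BJ)/def2-SVP the barrier, counted from the reactant at its lowest located minimum, rises by 7.5 kcal/mol; both barriers are in electronic energy in the gas phase. In the same way, from B3LYP-D3(BJ)/def2-SVP to ωB97X-D/def2-TZVP//B3LYP-D3(BJ)/def2-SVP the barrier, counted from the reactant at its lowest located minimum, rises by 5.4 kcal/mol; both barriers are in electronic energy in the gas phase.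

That leaves the far end of the path, the product `C=C[C@H](NC(=O)C(F)(F)F)c1cccnc1`. The step has a -11.9 kcal/mol reaction energy at B3LYP-D3(BJ)/def2-SVP in the gas phase, in electronic energy, between the minima at the two ends of the path. It also has a -11.1 kcal/mol reaction energy at ωB97M-V/def2-TZVP//B3LYP-D3(BJ)/def2-SVP in the gas phase, in electronic energy, between the minima at the two ends of the path.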